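What could the forecaster see, and what lay out of its sight? It had the two structures, the bonds that change, the level and the medium, and it had no number of the calculation. Partner A is `[H]/N=C/[C:9]([CH3:6])(N)[OH:8]`, which bears H8, C6, O8 and C9, and partner B is `[NH:2]=[C:1]=O`, which bears C1 and N2. On C9 of partner A sit the methyl carbon C6, the hydroxyl group, an amino group and an imine carbon. In partner B, C1 stands between an oxygen and N2. The methyl group moves from C9 to C1, and H8 moves from O8 to N2. So C6-C1 and N2-H8 form, C6-C9 and H8-O8 break, C9-O8 rises to a double bond and C1-N2 drops to a single bond. The reacting atoms C6, C9, O8, H8, N2 and C1 form a ring of six atoms at the transition state.

Four things cannot be read off any of this: the height of the barrier, the length of each of the two breaking bonds at the transition state, and the place of that transition state on the path.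

The forecaster reasoned that the migrating carbon would have to pass through a costly geometry, partly bonded to both C9 and C1. It argued that a carbon shift should pay for bending in a way that a hydrogen shift would avoid. The forecaster thought the proton transfer would run easily, but it thought this could not lower the cost of the carbon transfer very much. The forecaster concluded that the carbon transfer would fix the height of the barrier. C6-C9 should be stretched well beyond its normal length. H8-O8 should be only moderately elongated, with the proton transfer partly advanced. The forecaster judged that the step would be clearly exothermic. It reasoned that a methyl shift would be intrinsically symmetric, and it concluded that the transition state would be central.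

Now the energies. What follows is electronic energy at ωB97M-V/def2-TZVP on geometries from B3LYP-D3(BJ)/def2-SVP in the gas phase wherever nothing else is named, with each barrier counted from the separated molecules. Between the two sides of the step stands a -17.5 kcal/mol reaction energy in electronic energy between the separate, relaxed molecules of the two sides at ωB97M-V/def2-TZVP//B3LYP-D3(BJ)/def2-SVP in the gas phase.

How high is the barrier? A first figure is a barrier of 51.8 kcal/mol in electronic energy above the separated molecules at B3LYP-D3(BJ)/def2-SVP in the gas phase. The second figure is a barrier of 63.4 kcal/mol in electronic energy above the separated molecules at ωB97M-V/def2-TZVP//B3LYP-D3(BJ)/def2-SVP in the gas phase. The blind forecast of 58.0 kcal/mol for the barrier in electronic energy above the separated molecules at ωB97M-V/def2-TZVP//B3LYP-D3(BJ)/def2-SVP in the gas phase came out 5.4 kcal/mol too low.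

What does each partner pay to reach the saddle point? The electronic distortion energy of partner B at B3LYP-D3(BJ)/def2-SVP in the gas phase, 16.0 kcal/mol, is smaller than that of partner A, 59.4 kcal/mol. Against that stands an electronic interaction energy of -23.5 kcal/mol between the two distorted partners at the transition state at B3LYP-D3(BJ)/def2-SVP in the gas phase.

Which pair of frontier orbitals lies closer? The gap from the HOMO of partner B to the LUMO of partner A at B3LYP-D3(BJ)/def2-SVP, 7.9 eV, is larger than the gap from the HOMO of partner A to the LUMO of partner B at B3LYP-D3(BJ)/def2-SVP, 6.6 eV.

Does charge pass between the partners? Two terms need fixing before that can be answered: by bond order is meant the Wiberg bond order in the IAO basis, by charge the IAO charge, at B3LYP-D3(BJ)/def2-SVP. Partner A has given up 0.12 e of charge at the transition state, and partner B has taken up 0.12 e of charge at the transition state.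

Next, the geometry, beginning with the bond that holds the methyl group on C9. The optimised structures have C6-C9 at 1.54 Å at the reactant end of the path and C6-C9 at 2.26 Å at the transition state. The forecast of 2.15 Å for C6-C9 came out 0.11 Å too short, which counts as a hit.

The proton's bond to oxygen must be checked separately. The path has H8-O8 at 0.97 Å at the reactant end of the path and H8-O8 at 1.02 Å at the transition state. The forecast of 1.25 Å for H8-O8 came out 0.23 Å too long.

What of the bonds being made? The saddle point has C6-C1 at 2.33 Å and N2-H8 at 1.58 Å. The same two bonds end with C6-C1 at 1.52 Å at the product end of the path and N2-H8 at 1.02 Å.

Lengths alone leave open how far each bond has come, so the bond orders have to be consulted. C6-C9 stands at 64% of its change in bond order at the transition state, and H8-O8 stands at 23% of its change in bond order. C6-C1 stands at 26% of its change in bond order, and N2-H8 stands at 20% of its change in bond order. The two bonds that change in order stand at a bond order of 1.19 for C9-O8 and a bond order of 1.69 for C1-N2.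

How many stages does the path have? Along the path the bonds change in one stage. And in what sequence do the bonds move? Along the path C6-C9 changes before H8-O8, and along the path H8-O8 and N2-H8 change together.

One question remains, the place of the saddle point on the path. The four forming and breaking bonds have made 33% of their change in bond order on average at the transition state, and the calculation has a synchronicity of 0.69 at the transition state. The blind forecast that the transition state would be central does not hold: the transition state is early.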